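`C[SiH2:2][CH2:6]/[CH:8]=[CH:9]/C(F)F>>C[SiH2:2][C@@H:9](C(F)F)[CH:8]=[CH2:6]`

`C[SiH2:2][CH2:6]/[CH:8]=[CH:9]/c1ccc(F)cc1>>C[SiH2:2][C@H:9](c1ccc(F)cc1)[CH:8]=[CH2:6]`

Taken from left to right as drawn, the one reaction is a 1,3-silyl shift of an allylsilane and so is the other.

The difluoromethyl member and the 4-fluorophenyl member share one silicon unit and one three-carbon chain: Si2 carries a methyl group and two hydrogens, and the chain runs C6, C8, C9. On the left-hand side of each reaction, Si2 is bonded to C6, a methylene carbon; C6 is singly bonded to C8, and C8 is doubly bonded to C9. On the right-hand side stands an isomer with a vinyl group, C8 and C6, on C9, and C6 is its terminal methylene carbon. For both members Si2-C9 forms and Si2-C6 breaks. C6-C8 rises to a double bond, and C8-C9 drops to a single bond. The one group that differs stands on C9, an atom whose bonds change, on both sides. In the difluoromethyl member it is a single carbon bearing two fluorines and one hydrogen. In the 4-fluorophenyl member it is a benzene ring joined to C9 through one ring carbon, with fluorine on the opposite ring carbon. On the left C9 holds this group beside one hydrogen and C8; on the right Si2 stands there as well, so C9 carries four different groups.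

A difference of 1.0 kcal/mol or less is too close to call; above that, the lower reaction energy is the more negative or less positive one; the four numbers rest on the structures optimised in the gas phase; for both members the reaction energy is taken between the reactant and the product, each at its lowest located minimum, right-hand side less left-hand side; the four reaction energies are electronic energies, computed at B3LYP-D3(BJ)/def2-SVP.

For the reaction energy in the gas phase the calculation returns 0.6 kcal/mol for the difluoromethyl member and 6.2 kcal/mol for the 4-fluorophenyl member, so that the difluoromethyl member lies 5.6 kcal/mol lower.

The difluoromethyl member's reaction energy in a conductor-like polarizable continuum model of acetonitrile amounts to 0.9 kcal/mol, the 4-fluorophenyl member's to 6.1 kcal/mol; the difference comes to 5.2 kcal/mol, and the lower value belongs to the difluoromethyl member.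

On paper, the 4-fluorophenyl member's reaction forwards and the difluoromethyl member's backwards add up to an exchange, whose energy is the 4-fluorophenyl member's reaction energy less the difluoromethyl member's.

On going from the gas phase to the conductor-like model of acetonitrile the reaction energy of the difluoromethyl member shifts by +0.3 kcal/mol, the one of the 4-fluorophenyl member by -0.1 kcal/mol; the difference between the two changes by 0.4 kcal/mol, from +5.6 kcal/mol to +5.2 kcal/mol.

In this class, where 241 pairs of 183 reactions are counted, by size, reaction energies shift by 0.1 kcal/mol in the median and differences change by 0.2 kcal/mol; eight in ten differences change by no more than 0.5 kcal/mol; a lower member is named in the gas phase in 133 pairs; in the conductor-like model of acetonitrile that member stays lower in 122, gives way in none, and the call is too close in 11; this pair was itself counted.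

For a pair of the class that was not counted, estimate the difference in the conductor-like model of acetonitrile by the one in the gas phase; eight times out of ten the two lie within 0.5 kcal/mol; the ranking is kept in 122 of 133 ranked pairs; in this class one reaction energy alone shifts no more than a difference changes: 0.1 kcal/mol against 0.2 kcal/mol in the median; agreement between the two settings is counted; the accuracy of the continuum model is a separate matter.

For this pair the rule is off by 0.4 kcal/mol, a miss within the 0.5 kcal/mol that covers eight pairs in ten; in the gas phase as in the conductor-like model of acetonitrile, the lower reaction energy belongs to the difluoromethyl member.

How often such an estimate holds was counted on some computed cases of the class; for further cases it may hold less often.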